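What sits on the atoms that react? The reactant `N#C[C:8]1(C#N)[CH2:6][N:3]1c1ccoc1` holds a three-membered ring of one nitrogen and two carbons. In that ring, C8 bears two cyano groups and no hydrogen, and C6 is a methylene carbon with two hydrogens. N3 bears a furan ring as its one substituent outside the three-membered ring. The furan ring is joined to N3 through a ring carbon that has no bond to the ring oxygen.

What stands on the other side of the arrow? The product is `N#C[C-:8](C#N)[N+:3](c1ccoc1)=[CH2:6]`. Both structures have the same atoms, and nothing enters or leaves, so the two are isomers.

The step drawn here, read from left to right, is a ring opening of an aziridine to an azomethine ylide.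

Which bonds change, and between which atoms? C8-C6 breaks, and it is the one bond that breaks. N3-C6 rises to a double bond. No connection between atoms forms that the reactant lacks. N3 stays bonded to C8, and the two cyano groups and the furan ring stay where they stand in the reactant.

What is new in the product? The three-membered ring is gone, and an open chain runs from C6 through N3 to C8. C6 is now a methylene end, doubly bonded to N3. N3 bears a formal positive charge, and C8 bears a formal negative charge. The two formal charges stand on neighbouring atoms, and the molecule as a whole stays neutral, as the reactant is.

Gas phase, electronic energies, barriers from the reactant at its lowest located minimum; the geometries come from B3LYP-D3(BJ)/def2-SVP. This step's barrier reads 25.6 kcal/mol at B3LYP-D3(BJ)/def2-SVP and 33.6 kcal/mol at ωB97M-V/def2-TZVP, a move by +8.0 kcal/mol. The 57 steps of its class computed alike show +8.1 kcal/mol in the median for that change, eight of ten between +7.3 kcal/mol and +8.3 kcal/mol: this step lies inside that span. The barrier at B3LYP-D3(BJ)/def2-SVP with the class's median added came within 0.8 kcal/mol of the barrier at ωB97M-V/def2-TZVP in eight of ten or more of these steps: allow for as much on a next step of the class. On this step itself 25.6 kcal/mol with the median added gives 33.7 kcal/mol, 0.1 kcal/mol from the 33.6 kcal/mol at ωB97M-V/def2-TZVP: within that allowance.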